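Two bonds have to be made in `[CH2:2]=[N+:5]=[N-:7].C[C:3]1=[CH:9]C(=O)OC1=O>>C[C@@:3]12C(=O)OC(=O)[C@@H:9]1[CH2:2][N:5]=[N:7]2`: C2-C9 forms between the methylene carbon of diazomethane and the hydrogen-bearing alkene carbon of methylmaleic anhydride, and N7-C3 forms between the terminal nitrogen and the methyl-bearing alkene carbon. The drawing shows no bond breaking outright; C2-N5 drops to a single bond, and C9-C3 drops to a single bond. Diazomethane is a chain of three heavy atoms, with the carbon C2 at one end, the formally positive nitrogen N5 in the centre and the formally negative nitrogen N7 at the other end. Methylmaleic anhydride is a five-membered ring of C3, C9, two carbonyl carbons and the oxygen between those carbonyl carbons. Each of C3 and C9 is bonded to one of the carbonyl carbons, and C3 also carries the methyl group, while C9 carries a hydrogen. The product holds a new five-membered ring of C2, N5, N7, C3 and C9, with a double bond between N5 and N7 and no formal charges. C3 now bears N7 as well as its methyl group, and C9 bears C2 as well as its hydrogen.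

For this reaction's class there is a card (the numbers of one class's reactions, counted together), made from 39 reactions that we computed ourselves; as drawn, each is a 1,3-dipolar cycloaddition of a diazo compound to an alkene; all of them pair a diazo compound with an (E)-1,2-disubstituted alkene, a (Z)-1,2-disubstituted or trisubstituted alkene, a cyclopropene, or a doubly activated cyclic alkene; each holds 9 to 12 non-hydrogen atoms in all. A barrier counts from the separated molecules; all energies are electronic, at ωB97M-V/def2-TZVP//B3LYP-D3(BJ)/def2-SVP in the gas phase. Eight of ten barriers of the card lie between 6.7 kcal/mol and 15.2 kcal/mol; the median is 10.6 kcal/mol. The card checks itself: one member is left out and estimated by the median of the rest, and so each in turn; the mean miss is 2.9 kcal/mol, and for 38% of the members the estimate comes within two kcal/mol. For this reaction the estimate, the median of the other members, is 10.9 kcal/mol. This reaction's own calculation finds a barrier of 10.4 kcal/mol. This reaction's barrier falls inside the span of eight of ten of the card's barriers. The estimate is 0.5 kcal/mol too high; this miss is smaller than the card's mean error, 2.9 kcal/mol. At the saddle point, in eight of ten of the card's reactions C2-C9 measures between 2.13 Å and 2.32 Å; the card's estimate is 2.23 Å, the calculated length 2.14 Å; in eight of ten of the card's reactions N7-C3 measures between 2.16 Å and 2.43 Å; the card's estimate is 2.30 Å, the calculated length 2.37 Å.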